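A: The problem as it is set: take the step `NC[C:2](C[CH:7]([OH:5])[CH3:8])=[O:6]>>NC[C:2](C[CH:7]=[O:5])([OH:6])[CH3:8]`, in which a methyl group and a hydroxyl hydrogen change places within one molecule. How high is the barrier, and what is the reaction energy? The convention for the answer: unless something else is named, an energy here is an electronic energy at B3LYP-D3/TZVP in the gas phase, and a barrier is counted from the reactant as the data set optimised it on its own. The saddle point and the energies, at B3LYP-D3/TZVP, come from the RGD1 data set, which assigned the saddle point to this reaction with a trained classifier and reports no path followed from it at a DFT level; ours, on the data set's geometries, are the bond orders and charges, at B3LYP-D3(BJ)/def2-SVP.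

B: Begin with the drawn structures. What has to change?

A: In the reactant `[CH3:8][CH:7]([OH:5])C[C:2](=[O:6])CN` the methyl carbon C8 sits on the carbinol carbon C7, and H5 sits on O5. The ketone carbon C2 stands one methylene group away from C7. In the product `[CH3:8][C:2]([OH:6])(CN)C[CH:7]=[O:5]` the methyl carbon is bonded to C2 and the former H5 to O6. So C8-C2 forms, O6-H5 forms, C7-C8 breaks and O5-H5 breaks. C7-O5 rises to a double bond, and C2-O6 drops to a single bond. The reactant is a hydroxy ketone, the product a tertiary alcohol with an aldehyde group.

B: And the shape of the saddle point?

A: The reacting atoms C2, O6, H5, O5, C7 and C8 close a ring of six.

B: What would one expect from the structures alone?

A: The forecaster reasoned that O5 would take on alkoxide character as H5 leaves it, and that this would push the methyl group off C7. It reasoned that the hydrogen on O6 should make C2 readier to accept the methyl carbon. The forecaster judged the hydrogen transfer to be geometrically comfortable. The forecaster thought the methyl shift would be the costly part, since a saturated carbon bridging C7 and C2 should be poorly stabilised. The forecaster concluded that the barrier should exceed those of aldol-like steps with heteroatom help.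

B: How high does it come out?

A: The calculation gives a barrier in electronic energy at B3LYP-D3/TZVP in the gas phase (above the reactant as the data set optimised it on its own) that comes to 71.4 kcal/mol. On the barrier: the blind forecast of 52.0 kcal/mol for the barrier in electronic energy at B3LYP-D3/TZVP in the gas phase (above the reactant as the data set optimised it on its own) lies 19.4 kcal/mol under the calculated value.

B: Now the methyl carbon at the saddle point. What was the reasoning there?

A: The forecaster pictured the methyl group about equally shared between its two carbons, so the new carbon-carbon contact should be long.

B: And the geometry?

A: The calculation places a C8-C2 distance of 2.28 Å at the transition state and a C7-C8 distance of 2.11 Å. On the forming carbon-carbon bond: the forecast of 2.15 Å for C8-C2 is 0.13 Å shorter than the calculated value and counts as a hit.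

B: The hydrogen?

A: The forecaster argued that the alkoxide character on O5 is what should drive the methyl off. It reasoned that H5 should therefore lie closer to O6 than to O5.

B: What does the saddle point show?

A: It shows an O6-H5 distance of 1.09 Å and an O5-H5 distance of 1.41 Å. On the new bond to hydrogen: the forecast of 1.20 Å for O6-H5 is 0.11 Å longer than the calculated value and counts as a hit.

B: Distances are one measure. How far has each bond changed?

A: A word on the measure: bond orders are Wiberg bond orders in the IAO basis and charges are IAO charges, at B3LYP-D3(BJ)/def2-SVP on the data set's geometries. For the hydrogen, O6-H5 has made 68% of its change in bond order at the transition state, and O5-H5 has made 69% of its change in bond order. For the methyl carbon, C7-C8 has made 56% of its change in bond order, and C8-C2 has made 33% of its change in bond order. On the two forming bonds: O6-H5 is further along than C8-C2 at the transition state.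

B: Is the methyl carbon carbanion-like there?

A: The calculation finds C8 with a charge of -0.55 e at the transition state, between C7 with a charge of 0.21 e and C2 with a charge of 0.35 e.

B: Where does the saddle point stand overall?

A: On average the four forming and breaking bonds stand at 56% of their change in bond order, and the saddle point is central.

B: Then the two sides against each other.

A: The calculation gives a reaction energy of 5.4 kcal/mol in electronic energy at B3LYP-D3/TZVP in the gas phase (between the molecules of the two sides, each as the data set optimised it on its own). For the way back it gives a reverse barrier of 66.0 kcal/mol in electronic energy at B3LYP-D3/TZVP in the gas phase (above the product as the data set optimised it on its own).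

Answer: a barrier of 71.4 kcal/mol in electronic energy at B3LYP-D3/TZVP in the gas phase (above the reactant as the data set optimised it on its own); a reaction energy of 5.4 kcal/mol in electronic energy at B3LYP-D3/TZVP in the gas phase (between the molecules of the two sides, each as the data set optimised it on its own).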